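`C[Si](C)(C)[CH:5]=[N+:8]=[N-:1].FC(F)[C:4]#[CH:3]>>C[Si](C)(C)[C@@H:5]1[N:8]=[N:1][C:4](C(F)F)=[CH:3]1`

`CC(=O)[CH:5]=[N+:8]=[N-:1].FC(F)[C:4]#[CH:3]>>CC(=O)[C@H:5]1[N:8]=[N:1][C:4](C(F)F)=[CH:3]1`

The two reactions shown share their class: either one, taken from left to right as drawn, is a 1,3-dipolar cycloaddition of a diazo compound to an alkyne.

One change between the two drawings: the group on C5 is trimethylsilyl in the trimethylsilyl member and acetyl in the acetyl member. Left-hand side of each member: two separate molecules. One is the diazo compound, with the chain C5, N8, N1, a positive formal charge on N8 and a negative one on N1. The other is the alkyne, C3 triple-bonded to C4, with a hydrogen on C3 and a difluoromethyl group on C4. Right-hand side of each member: one neutral molecule, a five-membered ring of C5, N8, N1, C4 and C3.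

The bookkeeping is the same for both members. New on the right are two bonds, C5-C3 and N1-C4. C5-N8 drops to a single bond. C3-C4, triple on the left, is a double bond on the right. The formal charges on N8 and N1 are gone, and no bond between labelled atoms is lost. The changed group sits directly on C5 on each side, an atom whose bonds change: attached through silicon in the trimethylsilyl member, through the carbonyl carbon in the acetyl member.

Lower means more negative or less positive, and a lower member is named only where the two differ by more than 1.0 kcal/mol; the reaction energies compared are electronic ones, from the single level B3LYP-D3(BJ)/def2-SVP; right-hand side less left-hand side, taken between the separate, relaxed molecules of the two sides: that is either member's reaction energy; in the solvent model no structure is relaxed again: reactants and products stand as optimised in the gas phase.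

In the gas phase the reaction energy of the trimethylsilyl member is -61.7 kcal/mol and that of the acetyl member -49.7 kcal/mol, so that the trimethylsilyl member lies 12.0 kcal/mol lower.

In a conductor-like polarizable continuum model of acetonitrile the trimethylsilyl member shows a reaction energy of -63.4 kcal/mol, the acetyl member one of -49.0 kcal/mol; the two differ by 14.4 kcal/mol, with the trimethylsilyl member the lower.

The difference, the acetyl member's reaction energy less the trimethylsilyl member's, is itself a reaction energy: that of a formal exchange, the acetyl member's reaction run forwards and the trimethylsilyl member's run backwards.

Between the gas phase and the conductor-like model of acetonitrile the shifts in reaction energy are -1.7 kcal/mol for the trimethylsilyl member, +0.7 kcal/mol for the acetyl member; that takes the difference from +12.0 kcal/mol to +14.4 kcal/mol: a change of 2.4 kcal/mol.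

Within the class (329 counted pairs from 315 reactions), a pair's difference changes by a median of 0.6 kcal/mol, against 1.0 kcal/mol for a reaction energy alone, both as sizes; in eight pairs out of ten the change is 1.6 kcal/mol or less; of 261 pairs with a lower member in the gas phase, that member is still the lower in the conductor-like model of acetonitrile in 227, the other one in none, and the call is too close in 34; that count includes this pair.

For a pair of the class that was not counted, estimate the difference in the conductor-like model of acetonitrile by the one in the gas phase; eight times out of ten the two lie within 1.6 kcal/mol; the ranking is kept in 227 of 261 ranked pairs; one reaction energy alone shifts by 1.0 kcal/mol in the median, more than the 0.6 kcal/mol of a difference but short of double; what is measured is the change of medium, not the error of the continuum model.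

Carried over unchanged, this pair's difference would be off by 2.4 kcal/mol, outside the 1.6 kcal/mol allowed; and the trimethylsilyl member keeps the lower reaction energy from the gas phase to the conductor-like model of acetonitrile.

How often such an estimate holds was counted on some computed cases of the class; for further cases it may hold less often.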